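What sits on each side of this step, and which bonds does it make or change?

Start from the drawing and the groups on its reacting atoms: `C[C:4]#[N+:1][CH-:5]/[C:2](C1CCC1)=[N:9]/C>>C[c:4]1[n:1][cH:5][c:2](C2CCC2)[n:9]1C`.

As drawn, from left to right, this step is a ring closure of a C-imidoyl nitrile ylide to an imidazole.

C4 carries a methyl group and is triply bonded to N1, which bears a formal positive charge and has C5 as its only other partner. C5 bears one hydrogen and a formal negative charge. Its other neighbour, C2, carries a cyclobutyl group and is doubly bonded to N9, and N9 carries a methyl group. C4 and N9 stand at the two ends of the chain C4, N1, C5, C2, N9. The right-hand molecule has a five-membered ring holding two nitrogens. The one new bond is C4-N9, which closes that ring, and no bond breaks. N9 now has three partners: C2, C4 and its methyl group. In one way of drawing the imidazole, C4-N1 goes from triple to double, C5-C2 rises to a double bond, and C2-N9 drops to a single bond. The formal charges on N1 and C5 are gone on the right-hand side, which is neutral as drawn.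

One set of geometries, optimised at B3LYP-D3(BJ)/def2-SVP, serves both levels; electronic energies in the gas phase are used throughout; reaction energies are differences between the reactant and the product, each at its lowest located minimum. From B3LYP-D3(BJ)/def2-SVP to ωB97M-V/def2-TZVP this step's reaction energy goes from -63.4 kcal/mol to -69.6 kcal/mol, a shift of -6.2 kcal/mol. In this class, with 43 steps counted, the median shift is -6.6 kcal/mol, with eight of ten between -7.4 kcal/mol and -6.0 kcal/mol; this step is among those counted and lies inside that span. With a further step of this class in hand, the class's rule gives its reaction energy at ωB97M-V/def2-TZVP as the one at B3LYP-D3(BJ)/def2-SVP less 6.6 kcal/mol, allowing 0.8 kcal/mol (how far the span above reaches from its median); it is the shift's spread that the margin measures: how near either level comes to the true value is another matter. This step by the rule: -63.4 kcal/mol less 6.6 kcal/mol comes to -70.0 kcal/mol, where ωB97M-V/def2-TZVP gives -69.6 kcal/mol, 0.4 kcal/mol away, inside the margin.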